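In `C1CO[B:4]([CH2:5][CH:8]=[CH2:7])O1`, B4 stands in a five-membered ring with two oxygens and two methylene carbons, and its third bond goes to C5, the methylene end of an allyl chain whose double bond joins C8 to the terminal methylene C7. In `FC(F)[CH:1]=[O:9]`, C1 carries a hydrogen, a difluoromethyl group and a double bond to O9.

The step drawn here, read from left to right, is an allylboration of an aldehyde.

Which bonds are new on the product side? C7-C1 forms, joining the terminal carbon of the chain to the aldehyde carbon. B4-O9 forms, joining boron to the aldehyde oxygen.

Which bond is gone? C5-B4 breaks, and the chain is cut from boron.

What happens to the bonds in between? C8-C5 rises to a double bond, C7-C8 drops to a single bond, and O9-C1 drops to a single bond.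

What stands on the product side? There is one molecule, `FC(F)[C@@H:1]([CH2:7][CH:8]=[CH2:5])[O:9][B:4]1OCCO1`. C1 is a stereocentre as drawn, bearing a hydrogen, the difluoromethyl group, O9 and the chain through C7, which ends in the terminal methylene C5. O9 links C1 to B4, which now carries three oxygens.

A reaction energy is the difference between the separate, relaxed molecules of the two sides; one set of geometries, optimised at B3LYP-D3(BJ)/def2-SVP, serves both levels; all energies are electronic energies in the gas phase. At B3LYP-D3(BJ)/def2-SVP this step's reaction energy is -51.7 kcal/mol; at ωB97M-V/def2-TZVP it is -48.9 kcal/mol: a shift of +2.8 kcal/mol. For this class (98 counted steps), the median shift is +2.0 kcal/mol and eight of ten fall between +0.6 kcal/mol and +2.9 kcal/mol; among those counted, this step lies inside that span. For a further step of this class, the estimate of the reaction energy at ωB97M-V/def2-TZVP is the value at B3LYP-D3(BJ)/def2-SVP plus 2.0 kcal/mol, allowing 1.4 kcal/mol (how far that span reaches from its median); the margin is on the shift between the two levels alone, not on how accurate either level is. This step by the rule: -51.7 kcal/mol plus 2.0 kcal/mol comes to -49.7 kcal/mol, against -48.9 kcal/mol at ωB97M-V/def2-TZVP; the difference, 0.8 kcal/mol, is inside the margin.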